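Which bonds change in this step, and how far apart do two calculations put its barrier?

Start with the groups on the reacting atoms, as the drawing gives them: `C[N+:9](=[CH2:8])[CH-:7]/[CH:4]=[C:2](/c1cc(F)cc(F)c1)[CH3:1]>>C[N:9]([CH3:8])/[CH:7]=[CH:4]\[C:2](c1cc(F)cc(F)c1)=[CH2:1]`.

As drawn, from left to right, this step is a [1,6] shift of hydrogen from a methyl group, cis to the dipole on the far carbon of the vinyl group, to the methylene end of a vinyl azomethine ylide, giving an N-methyl-1-aminodiene.

Take the hydrogen's starting point. C1 is the carbon of a methyl group on C2, and H1 is one of its three hydrogens. C2 also carries a phenyl ring with two fluorine atoms, set meta to each other, and it is double-bonded to C4. C4 bears one hydrogen and is joined by a single bond to C7. C7 bears one hydrogen and the formal negative charge of the ylide, and it is bonded to N9. N9 bears the formal positive charge and a methyl group, and it is double-bonded to C8, the methylene end that receives the hydrogen.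

Now the changes. The H1-C1 bond breaks and the H1-C8 bond forms. C1-C2 rises to a double bond and C2-C4 drops to a single bond. C4-C7 rises to a double bond and N9-C8 drops to a single bond. In the product the formal charges are gone. N9 now bears two methyl groups, C8 being the new one, and C1 is a methylene end. The new C4-C7 double bond is drawn cis, with C2 and N9 on the same side.

Counted from the reactant at its lowest located minimum: electronic energies, gas phase, geometries from B3LYP-D3(BJ)/def2-SVP throughout.

From B3LYP/def2-SVP to B3LYP-D3(BJ)/def2-SVP this step's barrier goes from 8.6 kcal/mol to 6.8 kcal/mol: by -1.8 kcal/mol.

The median move among 127 steps of its class computed alike is -1.5 kcal/mol; eight of ten moves range from -2.2 kcal/mol to -0.2 kcal/mol: this step lies inside that span.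

To estimate the barrier at B3LYP-D3(BJ)/def2-SVP of a next step computed alike, take its barrier at B3LYP/def2-SVP, add the median of the class and keep 1.3 kcal/mol as allowance; eight of ten or more of the counted steps lay inside.

Left as they are, this step's two barriers are 1.8 kcal/mol apart; the median puts the sum at 7.1 kcal/mol, a distance of 0.3 kcal/mol: within the allowance.

The 127 steps counted include this step.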